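Notes to self on the ring opening of `CC1CC(C)N(O)N1`, labelled `C[CH:3]1[NH:4][N:1](O)[CH:8](C)[CH2:2]1`. The reactant is a saturated five-membered ring holding two adjacent nitrogens. N1 carries a hydroxyl group, N4 carries a hydrogen. C3 and C8 each bear a methyl group, and C2 is the plain methylene between them.

The products are `C[CH-:3]/[NH+:4]=[N:1]/O` and `[CH2:2]=[CH:8]C`. Reading the two sides against each other: C3-C2 breaks and C8-N1 breaks, and that splits the ring into a three-atom piece (C3, N4, N1) and a two-atom piece (C8, C2). C8-C2 rises to a double bond in the propene. N1-N4 rises to a double bond in the other fragment, which is drawn with a formal negative charge on C3 and a formal positive charge on N4. All five ring atoms take part.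

Questions to carry forward: how long are the two breaking bonds at the saddle point? How far has each come in bond order? Does the saddle point look like the ring or like the two fragments? And what does it cost to make a charge-separated fragment out of a neutral ring?

Bond orders (Wiberg, IAO basis) and IAO charges are ours, at B3LYP-D3(BJ)/def2-SVP on the geometries of the RGD1 data set. The saddle point and the energies are that set's own: electronic energies at B3LYP-D3/TZVP in the gas phase, each side as the set optimised it, each molecule on its own. The set assigned the saddle point to this reaction with a trained classifier, and it reports no path followed from it at a DFT level.

The optimised saddle point has 2.24 Å for C3-C2 and 2.35 Å for C8-N1 at the transition state. On what is left of the two bonds: the bond order of C3-C2 at the transition state, 0.35, and that of C8-N1, 0.30, are about the same. As shares of the change, C3-C2 has made 64% of its change in bond order at the transition state, and C8-N1 has made 68% of its change in bond order. The bonds that stay are worth a look too, and here I find C8-C2 with a bond order of 1.58, C3-N4 with a bond order of 1.33 and N1-N4 with a bond order of 1.23. On the ring-or-fragments question: the saddle point is late.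

Now the energies. The calculation gives a 51.5 kcal/mol barrier above the reactant. Comparing the two sides gives a reaction energy of 47.0 kcal/mol. For the way back, the two fragments closing to the ring, there is a 4.5 kcal/mol reverse barrier above the separate products.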